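`FC(F)(F)c1ccc([N:5]=[N+:3]=[N-:7])cc1.COC(=O)[CH:2]=[CH2:6]>>COC(=O)[C@@H:2]1[N:5](c2ccc(C(F)(F)F)cc2)[N:3]=[N:7][CH2:6]1`

`FC(F)(F)c1ccc([N:5]=[N+:3]=[N-:7])cc1.C[CH:2]=[CH2:6]>>C[C@@H:2]1[N:5](c2ccc(C(F)(F)F)cc2)[N:3]=[N:7][CH2:6]1`

Read from left to right, both reactions drawn here are of one class: each is a 1,3-dipolar cycloaddition of an azide to an alkene.

One change separates the two drawings: the group on C2. In the methoxycarbonyl member C2 carries a methoxycarbonyl group, an ester with its carbonyl carbon bonded straight to C2; in the methyl member C2 carries a methyl group. Everything else is shared. The azide is the same aryl azide in each: a chain of three nitrogens, N5, N3 and N7, with N5 bonded to a phenyl ring that holds a trifluoromethyl group para to it. N3 carries the formal plus charge, N7 the formal minus. The alkene is methyl acrylate in the methoxycarbonyl member and propene in the methyl member. Its double bond is C2-C6, and C6 is a plain methylene end with two hydrogens. Two bonds form: N5-C2 and N7-C6. C2-C6 drops to a single bond, and N5-N3 drops to a single bond. Nothing is drawn as breaking outright. The changed group sits directly on C2, an atom that gains a bond. Each product is a five-membered ring running C2, N5, N3, N7, C6 and back to C2, with its one double bond between N3 and N7, the aryl group on N5, and C2 drawn as a stereocentre bearing the methoxycarbonyl or methyl group.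

Each structure is the one optimised at B3LYP-D3(BJ)/def2-SVP, whatever the level of its energy; which barrier is the lower is said only for gaps over 1.0 kcal/mol; the two barriers have one kind of zero: the separated molecules; the barriers are told in electronic energy, in the gas phase.

For the methoxycarbonyl member the barrier at M06-2X/def2-TZVP is 18.2 kcal/mol, for the methyl member it is 20.8 kcal/mol; the gap is 2.6 kcal/mol, and the lower barrier is the methoxycarbonyl member's.

At ωB97M-V/def2-TZVP the calculation gives 15.7 kcal/mol for the methoxycarbonyl member and 18.6 kcal/mol for the methyl member: the methoxycarbonyl member has the lower one, by 2.9 kcal/mol.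

The barriers move by -2.5 kcal/mol for the methoxycarbonyl member and by -2.2 kcal/mol for the methyl member between M06-2X/def2-TZVP and ωB97M-V/def2-TZVP; the methyl member's barrier less the methoxycarbonyl member's makes a gap of +2.6 kcal/mol before the change and of +2.9 kcal/mol after, a move of 0.3 kcal/mol.

Among 490 counted pairs that 505 reactions of the class form, a gap moves by 0.2 kcal/mol in the median where a barrier moves by 2.3 kcal/mol (sizes alone), and by 0.4 kcal/mol or less in eight pairs of ten; among the 271 pairs with a called gap at M06-2X/def2-TZVP the order is the same at ωB97M-V/def2-TZVP for 256, the other way round for none and too close to call for 15; this pair is among those counted.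

Should a further pair of this class come up, what the gap is at M06-2X/def2-TZVP serves as the estimate at ωB97M-V/def2-TZVP, and 0.4 kcal/mol is what eight of ten keep within; a barrier by itself moves by 2.3 kcal/mol in the median, at least twice as far as a gap (0.2 kcal/mol); none of these numbers says how accurate either level is.

With 0.3 kcal/mol, the move of this pair's gap lies within the 0.4 kcal/mol that eight of ten keep; the order of the two holds, with the methoxycarbonyl member the lower at M06-2X/def2-TZVP as at ωB97M-V/def2-TZVP.

How often such an estimate holds was counted on some computed cases of the class; for further cases it may hold less often.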